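How far along its path does the saddle point of the step `c1coc([C@H:3]2[CH:9]=[CH:4][CH2:8][CH:5]=[CH:6]2)c1>>c1coc(-[c:3]2[cH:9][cH:4][cH:8][cH:5][cH:6]2)c1.[H][H]` lie, and where does that place it among the steps of its class?

H3-H8 has to form as a new bond, while H3-C3 and C8-H8 have to break. That makes one bond formed and two broken, and all three involve the hydrogens H3 and H8. The reactant is `C1=CC(c2ccco2)C=CC1`, a six-membered carbon ring carrying a furan ring. The products are `c1ccc(-c2ccco2)cc1` and `[H][H]`. As drawn, from left to right, this step is a loss of dihydrogen from a cyclohexa-1,4-diene to an arene.

The six ring atoms run C3, C9, C4, C8, C5, C6 and back to C3. C3 and C8 stand opposite each other in this ring, with two ring atoms between them on either side. C3 carries H3 and the furan ring, attached through the furan carbon next to the furan oxygen. C8 carries H8 and a second hydrogen, and it bears no other group. That second hydrogen stays on C8 in the product. The furan ring has none of its bonds among those that change, and its link to C3 is drawn as a single bond on both sides of the reaction. The neighbours of C3 are C9 and C6, and the neighbours of C8 are C4 and C5. C9-C4 and C5-C6 are the two double bonds of the reactant as drawn, which places a double-bond carbon on each side of both C3 and C8. C3-C9, C3-C6, C4-C8 and C8-C5 gain double-bond character on the way to the arene. C9-C4 and C5-C6 lose part of theirs. In the product C3 and C8 are ring carbons of the arene, C3 with the furan ring on it and C8 with its remaining hydrogen.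

Counted from the minimum at the reactant end of the path, the energies are electronic, at B3LYP-D3(BJ)/def2-SVP in the gas phase; how far a bond has come is measured by the share made of its change in Wiberg bond order from end to end of the path. The barrier comes to 42.8 kcal/mol, the reaction energy to -9.2 kcal/mol. The saddle point has H3-H8 at 1.05 Å (bond order 0.40), H3-C3 at 1.51 Å (bond order 0.45) and C8-H8 at 1.45 Å (bond order 0.49). At the saddle point the three forming and breaking bonds have come 46% of their way on the mean; its class, 45 steps computed alike, has a median of 47%, with eight of ten from 46% to 48%: this step lies at the lower edge of that span, within a point of its end. Cut in two at their median reaction energy, -3.4 kcal/mol, these steps part so: the more downhill half has its saddle points at a median of 46%, the other half at 48%: in this class the bonds have come less far at the saddle points of the more downhill steps; this step is of the more downhill half. Beside two other classes computed alike, from the most downhill on, each with its median reaction energy and the median of how far the bonds have come at its saddle points: 196 steps of the kind a retro-Diels-Alder loss of dinitrogen from the bicyclic adduct of an azine and an alkene: -35.2 kcal/mol, 39%; 2,117 steps of the kind a Claisen-type [3,3]-sigmatropic rearrangement of an allyl vinyl or allyl aryl ether, sulfide or amine: -16.3 kcal/mol, 44%; this step's own class, 45 steps: -3.4 kcal/mol, 47%. A next step of this step's class has one point to allow for around the class's median: eight of ten or more of its steps keep within that; less far the more downhill that next step is.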